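`CC(=O)[CH:1]1[CH:5]2[O:6][C:7]21C`

Read off the groups as drawn: an acetyl group sits on C1, a methyl group sits on C7, and the whole step runs `CC(=O)[CH:1]1[CH:5]2[O:6][C:7]21C>>CC(=O)/[CH:1]=[CH:5]/[C:7](C)=[O:6]`.

The bonds that change in this step: a carbon-carbon bond breaks, a carbon-oxygen bond breaks, a carbon-carbon single bond becomes a double bond and a carbon-oxygen single bond becomes a double bond; the members of its class, steps that start from one molecule, drawn from two public data sets and recomputed here, share this pattern. Of a structure only the changing bonds, and which of them have an atom in common, decide on membership; 9 non-hydrogen atoms is the largest member's size.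

What are you looking at in the reactant? It is a compact bicyclic molecule built from two three-membered rings. One ring is all carbon, C1, C5 and C7; the other is an epoxide, C5, O6 and C7. The two rings share C5 and C7. What does each reacting atom carry? C1 bears the acetyl group and one hydrogen, C5 bears one hydrogen and nothing outside the rings, C7 bears the methyl group and no hydrogen, and O6 bridges C5 and C7. Which bonds change? C7-C1 breaks, which opens the carbon ring, and C5-O6 breaks, which opens the epoxide. C1-C5 rises to a double bond, and C7-O6 rises to a double bond. And what is new in the product? You now have an open chain with no ring at all. Its new carbon-carbon double bond is drawn trans, and C7 is now a ketone carbon with O6 as its carbonyl oxygen, so an acetyl group stands on C5 as well as on C1.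

Geometries from B3LYP-D3(BJ)/def2-SVP; on them electronic energies in the gas phase, barriers from the minimum at the reactant end of the path. This step's barrier reads 23.3 kcal/mol at M06-2X/def2-TZVP and 19.9 kcal/mol at ωB97M-V/def2-TZVP, a move by -3.4 kcal/mol. Of its class 99 steps are computed alike: for them that move has a median of -0.9 kcal/mol, and eight of ten lie between -1.5 kcal/mol and +0.7 kcal/mol: this step lies under the lower end of that span. The class's median move, -0.9 kcal/mol, is smaller than the allowance, so it is the allowance that counts; for a next step computed alike expect the barrier at ωB97M-V/def2-TZVP within 1.6 kcal/mol of its barrier at M06-2X/def2-TZVP plus the class's median: eight of ten or more of the counted steps lay inside. If nothing is added, this step's barrier at M06-2X/def2-TZVP is 3.4 kcal/mol off the one at ωB97M-V/def2-TZVP; once the median is added the distance is 2.5 kcal/mol (the sum: 22.4 kcal/mol): outside the allowance. The 99 steps counted include this step.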